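`C=C/[C:2](N(C)C)=[CH:4]\[CH:3]=[CH:1]/[CH3:9]`

Two groups sit on C2 in the step `C=C/[C:2](N(C)C)=[CH:4]\[CH:3]=[CH:1]/[CH3:9]>>C=C[C@@H:2](N(C)C)/[CH:4]=[CH:3]\[CH:1]=[CH2:9]`: a dimethylamino group and a vinyl group. C2 is double-bonded to C4, and C4 leads through C3 to C1, which is double-bonded to C3. At the far end of this open chain, C9 is a methyl carbon attached to C1, and it carries H9. In the drawn product, C2 bears the former H9 beside its two groups, while C9 has become a terminal methylene carbon. The H9-C9 bond breaks and the H9-C2 bond forms. On the drawn structures, C9-C1 rises to a double bond and C3-C4 rises to a double bond, whereas C1-C3 drops to a single bond and C4-C2 drops to a single bond. As drawn, from left to right, this step is a [1,5]-sigmatropic hydrogen shift.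

The saddle point of this shift and the minima on both sides were optimised at B3LYP-D3(BJ)/def2-SVP, and every other level named below is a single point on those geometries. Here the level is B3LYP-D3(BJ)/def2-SVP in the gas phase, energies are told in electronic energy and a barrier is measured from the reactant at its lowest located minimum, save where something else is named. How high is the barrier for this hydrogen transfer from C9 to C2? How far does that number differ from one level to another, and what does the reaction energy come to at each of them?

The shifts come before the barriers. As for dispersion, at B3LYP-D3(BJ)/def2-SVP, in electronic energy, the D3(BJ) dispersion term lowers the barrier, counted from the reactant at its lowest located minimum, by 2.8 kcal/mol. For a change of basis set alone, with B3LYP-D3(BJ)/def2-SVP as the reference, B3LYP-D3(BJ)/6-31G(d)//B3LYP-D3(BJ)/def2-SVP gives a barrier, counted from the reactant at its lowest located minimum, that is 1.3 kcal/mol higher, in electronic energy in the gas phase. For a change of functional on the original basis set, with B3LYP-D3(BJ)/def2-SVP as the reference, PBE0-D3(BJ)/def2-SVP//B3LYP-D3(BJ)/def2-SVP gives a barrier, counted from the reactant at its lowest located minimum, that is 1.5 kcal/mol lower, in electronic energy in the gas phase. For a change of basis set on top of that, with B3LYP-D3(BJ)/def2-SVP as the reference, PBE0-D3(BJ)/def2-TZVP//B3LYP-D3(BJ)/def2-SVP moves the barrier, counted from the reactant at its lowest located minimum, by no more than 0.8 kcal/mol, in electronic energy in the gas phase: the two values count as about the same. For a change of both functional and basis set, with B3LYP-D3(BJ)/def2-SVP as the reference, ωB97X-D/6-311+G(d,p)//B3LYP-D3(BJ)/def2-SVP gives a barrier, counted from the reactant at its lowest located minimum, that is 1.4 kcal/mol higher, in electronic energy in the gas phase.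

The barriers themselves stand in the same order of levels. Keeping the structures of the saddle point and of the minima on both sides as B3LYP-D3(BJ)/def2-SVP gave them, the barrier in electronic energy above the reactant at its lowest located minimum in the gas phase is 42.9 kcal/mol at B3LYP-D3(BJ)/def2-SVP, 45.7 kcal/mol at B3LYP/def2-SVP, 44.2 kcal/mol at B3LYP-D3(BJ)/6-31G(d), 41.4 kcal/mol at PBE0-D3(BJ)/def2-SVP, 42.1 kcal/mol at PBE0-D3(BJ)/def2-TZVP and 44.3 kcal/mol at ωB97X-D/6-311+G(d,p).

Now the reaction energies, taken in that order. The geometry's own level has a reaction energy of 12.7 kcal/mol in electronic energy between the reactant and the product, each at its lowest located minimum at B3LYP-D3(BJ)/def2-SVP in the gas phase. Beside it stands a reaction energy of 14.1 kcal/mol in electronic energy between the reactant and the product, each at its lowest located minimum at B3LYP/def2-SVP//B3LYP-D3(BJ)/def2-SVP in the gas phase. The change of basis set brings a reaction energy of 12.3 kcal/mol in electronic energy between the reactant and the product, each at its lowest located minimum at B3LYP-D3(BJ)/6-31G(d)//B3LYP-D3(BJ)/def2-SVP in the gas phase. The change of functional brings a reaction energy of 13.4 kcal/mol in electronic energy between the reactant and the product, each at its lowest located minimum at PBE0-D3(BJ)/def2-SVP//B3LYP-D3(BJ)/def2-SVP in the gas phase. The further basis set gives a reaction energy of 12.7 kcal/mol in electronic energy between the reactant and the product, each at its lowest located minimum at PBE0-D3(BJ)/def2-TZVP//B3LYP-D3(BJ)/def2-SVP in the gas phase. The remaining level gives a reaction energy of 9.5 kcal/mol in electronic energy between the reactant and the product, each at its lowest located minimum at ωB97X-D/6-311+G(d,p)//B3LYP-D3(BJ)/def2-SVP in the gas phase.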